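`CC(=O)/[CH:6]=[CH:2]/[CH2:8][CH2:4]/[CH:5]=[CH:1]/C`

Six atoms form the ring in which everything happens: C1, C5, C4, C8, C2 and C6. In the reactant `CC(=O)/[CH:6]=[CH:2]/[CH2:8][CH2:4]/[CH:5]=[CH:1]/C` they lie along an open chain, with an acetyl group on C6 and a methyl group on C1. To reach `CC(=O)[C@H:6]([C@@H:1](C)[CH:5]=[CH2:4])[CH:2]=[CH2:8]`, C1-C6 forms and C4-C8 breaks. C5-C4 and C8-C2 each rise to a double bond, while C1-C5 and C2-C6 each drop to a single bond. At the transition state the six reacting atoms close into a ring of chair shape.

How high is the saddle point above the open chain? A convention comes before any answer: the level is ωB97M-V/def2-TZVP//B3LYP-D3(BJ)/def2-SVP in the gas phase and the energies are given in electronic energy, unless something else is named; a barrier is counted from the reactant at its lowest located minimum. On these terms the calculation finds a barrier of 38.6 kcal/mol in electronic energy above the reactant at its lowest located minimum at ωB97M-V/def2-TZVP//B3LYP-D3(BJ)/def2-SVP in the gas phase.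

That is the bare climb on the potential surface. What does the vibrational ground state do to it? With that correction, going from electronic energy to electronic energy with zero-point energy at B3LYP-D3(BJ)/def2-SVP in the gas phase moves the barrier, counted from the reactant at its lowest located minimum, by 0.9 kcal/mol, which counts as about the same. The climb then comes out as a barrier of 37.6 kcal/mol in electronic energy with zero-point energy above the reactant at its lowest located minimum at ωB97M-V/def2-TZVP//B3LYP-D3(BJ)/def2-SVP in the gas phase.

What follows when thermal energy is counted as well? The enthalpy of activation is the difference in heat content between the transition state and the reactant, thermal contributions and zero-point energy included. For this step, going from electronic energy to enthalpy at B3LYP-D3(BJ)/def2-SVP in the gas phase lowers the barrier, counted from the reactant at its lowest located minimum, by 1.6 kcal/mol. The computed value is a barrier of 37.0 kcal/mol in enthalpy above the reactant at its lowest located minimum at ωB97M-V/def2-TZVP//B3LYP-D3(BJ)/def2-SVP in the gas phase.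

Which way does the free energy go? In the harmonic treatment, going from electronic energy to free energy (harmonic, 1 atm) at B3LYP-D3(BJ)/def2-SVP in the gas phase raises the barrier, counted from the reactant at its lowest located minimum, by 1.6 kcal/mol. This leaves a barrier of 40.2 kcal/mol in free energy (harmonic, 1 atm) above the reactant at its lowest located minimum at ωB97M-V/def2-TZVP//B3LYP-D3(BJ)/def2-SVP in the gas phase.

The harmonic formula is sensitive to the softest vibrations of a flexible chain. What happens when these low modes are handled after Grimme? In that treatment, going from electronic energy to free energy (low modes after Grimme, 1 atm) at B3LYP-D3(BJ)/def2-SVP in the gas phase moves the barrier, counted from the reactant at its lowest located minimum, by 0.6 kcal/mol, which counts as about the same. The same saddle point now stands at a barrier of 39.1 kcal/mol in free energy (low modes after Grimme, 1 atm) above the reactant at its lowest located minimum at ωB97M-V/def2-TZVP//B3LYP-D3(BJ)/def2-SVP in the gas phase.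

One reading remains, the standard state. One molecule goes in and one molecule comes out. What does the change of standard state do to the barrier here? With the low modes after Grimme, the result is a barrier of 39.1 kcal/mol in free energy (low modes after Grimme, 1 M) above the reactant at its lowest located minimum at ωB97M-V/def2-TZVP//B3LYP-D3(BJ)/def2-SVP in the gas phase. The harmonic treatment yields a barrier of 40.2 kcal/mol in free energy (harmonic, 1 M) above the reactant at its lowest located minimum at ωB97M-V/def2-TZVP//B3LYP-D3(BJ)/def2-SVP in the gas phase.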